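`[CH2:1]=[O+:5][O-:6].C[C:8](C)=[CH:7]C=O>>C[C:8]1(C)[CH2:1][O:5][O:6][C@@H:7]1C=O`

`[CH2:1]=[O+:5][O-:6].CC(=O)OC[CH:7]=[C:8](C)C>>CC(=O)OC[C@@H:7]1[O:6][O:5][CH2:1][C:8]1(C)C`

Taken from left to right as drawn, the one reaction is a 1,3-dipolar cycloaddition of a carbonyl oxide to an alkene and so is the other.

The formyl member and the acetoxymethyl member start from the same carbonyl oxide, `[CH2:1]=[O+:5][O-:6]`, with C1 double-bonded to O5, a positive charge on O5 and a negative charge on O6. In each, the partner on the left-hand side is an alkene with two methyl groups on C8 and one hydrogen on C7. The right-hand side of each is one molecule, built on a five-membered ring that runs C1, O5, O6, C7, C8 and back to C1, and the formal charges are gone. Reading the drawings side by side, two bonds form: C1-C8 and O6-C7. The C1-O5 double bond drops to a single bond, and the C8-C7 double bond drops to a single bond. No link between two atoms is gone.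

The one change of group sits on C7. In the formyl member, the alkene is `C[C:8](C)=[CH:7]C=O` and C7 carries the formyl group. In the acetoxymethyl member, the alkene is `CC(=O)OC[CH:7]=[C:8](C)C` and C7 carries the acetoxymethyl group, attached through its methylene carbon. On the left-hand side, that group stands directly on an alkene carbon whose bonds change. On the right-hand side, in `C[C:8]1(C)[CH2:1][O:5][O:6][C@@H:7]1C=O` and `CC(=O)OC[C@@H:7]1[O:6][O:5][CH2:1][C:8]1(C)C`, it stands on that same atom, now a ring carbon bonded to O6 and C8.

Neither the level nor the medium changes: each number is a reaction energy at B3LYP-D3(BJ)/def2-SVP in the gas phase; right-hand side less left-hand side, taken between the separate, relaxed molecules of the two sides: that is either member's reaction energy; neither kind of energy has structures of its own: structures and harmonic frequencies are those of B3LYP-D3(BJ)/def2-SVP; a difference of 1.0 kcal/mol or less is too close to call; above that, the lower reaction energy is the more negative or less positive one; free energy is meant at 298.15 K, with each molecule as an ideal gas at 1 atm; a product that is one molecule has less free motion than the two reactants had, and only the free energy counts that loss of entropy.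

The formyl member's reaction energy in electronic energy amounts to -59.7 kcal/mol, the acetoxymethyl member's to -65.6 kcal/mol; the two differ by 5.9 kcal/mol, with the acetoxymethyl member the lower.

In free energy the formyl member shows a reaction energy of -41.7 kcal/mol, the acetoxymethyl member one of -47.2 kcal/mol, so that the acetoxymethyl member lies 5.5 kcal/mol lower.

On paper, the acetoxymethyl member's reaction forwards and the formyl member's backwards add up to an exchange, whose energy is the acetoxymethyl member's reaction energy less the formyl member's.

Between electronic energy and free energy the shifts in reaction energy are +18.0 kcal/mol for the formyl member, +18.4 kcal/mol for the acetoxymethyl member; that takes the difference from -5.9 kcal/mol to -5.5 kcal/mol: a change of 0.4 kcal/mol.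

From 175 reactions of this class 196 pairs were formed and counted: the median sizes are 17.9 kcal/mol for the shift of a reaction energy and 0.4 kcal/mol for the change of a difference; in eight pairs out of ten the change stays at 0.8 kcal/mol or less; 136 pairs can be ranked in electronic energy, and in free energy the ranking is unchanged in 121, reversed in none and lost, as too close, in 15; this pair is part of that count.

Looking ahead to the next pair of this class, estimate the difference in free energy by the one in electronic energy; eight times out of ten the two lie within 0.8 kcal/mol; of the 136 ranked pairs the ranking survives in 121; one reaction energy alone shifts by 17.9 kcal/mol in the median, at least double the 0.4 kcal/mol of a difference; whether the harmonic treatment is right in itself, these counts do not say.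

This pair's own difference changes by 0.4 kcal/mol between the two settings, within the rule's 0.8 kcal/mol; in electronic energy as in free energy, the lower reaction energy belongs to the acetoxymethyl member.

How often such an estimate holds was counted on some computed cases of the class; for further cases it may hold less often.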